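Before any number, what does the drawing actually show? The reaction as drawn is `C/[C:5]([CH3:10])=[CH:9]/[CH-:8][N+:3]#[C:4]c1cccc([N+](=O)[O-])c1>>C[C:5](=[CH2:10])/[CH:9]=[CH:8]\[N:3]=[CH:4]\c1cccc([N+](=O)[O-])c1`. On the left, C10 is a methyl carbon on C5, and C5 carries a second methyl group and a double bond to C9. C9 is joined to C8, the carbon drawn with the negative charge. C8 is bonded to N3, which bears the positive charge and a triple bond to C4, and C4 carries a benzene ring with a nitro group. The step drawn here, read from left to right, is a [1,6] shift of hydrogen from a methyl group, cis to the dipole on the far carbon of the vinyl group, to the nitrile carbon of a C-vinyl nitrile ylide, giving a 2-azatriene.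

What has to change? H10 must leave C10 and bond to C4: H10-C4 forms and H10-C10 breaks. C10-C5 and C9-C8 each rise to a double bond, while C5-C9 drops to a single bond and N3-C4 drops from a triple to a double bond. And C8-N3, drawn single on both sides? Does the path pass through an intermediate, or do all these bonds change in one stretch? Along the path the bonds change in one stage.

What must be known about the saddle point itself? The optimised structure has a single imaginary frequency of 1067i cm-1 and 1.44 Å for H10-C4 and 1.29 Å for H10-C10 at the transition state. The ends of the path supply the reference values, an H10-C10 distance of 1.11 Å at the reactant end of the path and an H10-C4 distance of 1.10 Å at the product end of the path.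

For what comes next, the charges are IAO charges and the bond orders are of Wiberg's kind, in the IAO basis, at B3LYP-D3(BJ)/def2-SVP. How far has each bond to H10 come? H10-C4 has made 41% of its change in bond order at the transition state, and H10-C10 has made 42% of its change in bond order. Is one of them ahead? At the transition state, H10-C10 and H10-C4 are about equally far along. What have the heavy-atom bonds become by this point? The calculation finds a C10-C5 bond order of 1.23 at the transition state and a C9-C8 bond order of 1.29. Beside them stand a C5-C9 bond order of 1.53 and a C8-N3 bond order of 1.44. Does H10 carry a different charge in transit? The charges show H10 with a charge of 0.14 e at the reactant end of the path and H10 with a charge of 0.13 e at the transition state. Where between reactant and product does the saddle point lie? The saddle point is central.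

Only now comes the question of height. Unless something else is named, an energy here is a free energy (harmonic, 1 M) at ωB97M-V/def2-TZVP on geometries from B3LYP-D3(BJ)/def2-SVP in the gas phase and a barrier is counted from the minimum at the reactant end of the path. The hydrogen transfer costs a barrier of 14.0 kcal/mol in free energy (harmonic, 1 M) above the minimum at the reactant end of the path at ωB97M-V/def2-TZVP//B3LYP-D3(BJ)/def2-SVP in the gas phase. And where does the step end? It closes with a reaction energy of -21.4 kcal/mol in free energy (harmonic, 1 M) between the minima at the two ends of the path at ωB97M-V/def2-TZVP//B3LYP-D3(BJ)/def2-SVP in the gas phase.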